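On seeing `O=S1(=O)[C@@]2(C)C[C@@]2([C:5]([O-:7])=O)N2C(=O)C[C@@H]12.c1c(ccc(F)c1)[CH2:6][Br:1]>>S1(=O)([C@@H]2CC(N2[C@]2([C@]1(C)C2)[C:5]([O:7][CH2:6]c1ccc(F)cc1)=O)=O)=O.[Br-:1]`, the forecaster pictured the carboxylate oxygen O7 attacking the methylene carbon C6 with bromide departing.

What happens here is an SN2 attack on an alkyl halide by a carboxylate.

What changes in the drawn structures? The negative charge of the substrate stands on O7, and C6 of the fluorobenzyl bromide carries the bromine. O7-C6 forms and C6-Br1 breaks. The product is an ester, and bromide remains as a separate ion.

How high should the barrier be? The forecaster expected the benzylic position to help. It reasoned that the ring should overlap with the orbital developing at C6. The forecaster expected only a small net effect from the para fluorine. The forecaster judged the carboxylate to be a modest nucleophile. It reasoned that the sulfone and the lactam carbonyl would withdraw electron density, so the charge on O7 should be less available. That weakening should raise the barrier slightly. The forecaster concluded with a single figure for the barrier.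

How far should the two bonds stretch at the saddle point? The forecaster reasoned that bromide would be a good leaving group. It expected the reaction to run downhill, so the transition state should be slightly early to central. The forecaster expected the carbon-bromine bond to be stretched beyond its normal length. It expected the forming carbon-oxygen bond to remain long compared with a normal ester single bond.

Now the calculation, and the height of the barrier.

Energies and coordinates are those of OrbMol v2, a neural network potential. Gas-phase electronic energy is meant, measured from the complex of the two partners, unless noted. For this step the calculation yields a barrier of 15.3 kcal/mol. The blind guess of 14.0 kcal/mol for the barrier lies 1.3 kcal/mol under the calculated value. The barrier rests on one initial conformer.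

What does the transition state look like around C6? GFN2-xTB supplied both the charges and the Wiberg bond orders. The computed structure has O7-C6-Br1 at 165° in the transition state. Its two changing bonds show a bond order of 0.28 for O7-C6 at the transition state and a bond order of 0.49 for C6-Br1. The carboxylate carbon bond to the same oxygen appears with a bond order of 1.42 for C5-O7.

Which way has charge moved between the partners? The substrate has given up charge at the saddle point, and the fluorobenzyl bromide has taken up charge at the saddle point.

What remains is the pair of distances. The bond to bromine opens the comparison with C6-Br1 of length 1.98 Å at the start of the path. Next comes a C6-Br1 distance of 2.50 Å in the transition state. The forecast of 2.36 Å for C6-Br1 is 0.14 Å shorter than the calculated value.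

The new bond gives O7-C6 at 1.44 Å at the product end. Beside it stands an O7-C6 distance of 2.05 Å in the transition state. The guess of 2.03 Å for O7-C6 is 0.02 Å shorter than the calculated value. The potential was trained to match ωB97M-V in def2-TZVPD.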